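Two new bonds have to be made in `c1ccc([N-:9][N+:3]#[CH:6])cc1.CN(C)[CH:1]=[CH2:7]>>CN(C)[C@@H:1]1[CH:6]=[N:3][N:9](c2ccccc2)[CH2:7]1`: C6-C1 and N9-C7 close. C1-C7 drops to a single bond, and C6-N3 goes from triple to double as drawn.

As drawn, from left to right, this step is a 1,3-dipolar cycloaddition of a nitrile imine to an alkene.

What do the two molecules bring to the step? The first is a chain of C6, N3 and N9, with a phenyl group on N9, a formal plus on N3 and a formal minus on N9. The second is an alkene of C1 and C7, with the dimethylamino group on C1 and hydrogens alone on C7. In the product, the atoms C1, C6, N3, N9 and C7 make up a five-membered ring, and the dimethylamino group stands on C1, the ring carbon joined to C6.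

Where does the geometry come from? The saddle point and the minima on both sides were optimised at B3LYP-D3(BJ)/def2-SVP, and every other level here is a single point on those geometries. At the saddle point, the reacting atoms form a ring of five atoms.

How high is the barrier at the level of the geometry? Energies are given in electronic energy at B3LYP-D3(BJ)/def2-SVP in the gas phase and a barrier is counted from the separated molecules, unless something else is named. The climb from the two molecules comes out as a barrier of 6.5 kcal/mol in electronic energy above the separated molecules at B3LYP-D3(BJ)/def2-SVP in the gas phase.

What do the other levels give for this one saddle point? Four of them were applied, and the reader can take them one name at a time. The first single point yields a barrier of 8.7 kcal/mol in electronic energy above the separated molecules at B3LYP-D3(BJ)/def2-TZVP//B3LYP-D3(BJ)/def2-SVP in the gas phase. The second brings a barrier of 7.9 kcal/mol in electronic energy above the separated molecules at PBE0-D3(BJ)/def2-TZVP//B3LYP-D3(BJ)/def2-SVP in the gas phase. The third comes to a barrier of 12.2 kcal/mol in electronic energy above the separated molecules at M06-2X/def2-TZVP//B3LYP-D3(BJ)/def2-SVP in the gas phase. The fourth ends at a barrier of 9.7 kcal/mol in electronic energy above the separated molecules at ωB97X-D/6-311+G(d,p)//B3LYP-D3(BJ)/def2-SVP in the gas phase.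

And the whole reaction, from one side of the arrow to the other? The level of the geometry has a reaction energy of -57.4 kcal/mol in electronic energy between the separate, relaxed molecules of the two sides at B3LYP-D3(BJ)/def2-SVP in the gas phase. The first single point stands at a reaction energy of -50.8 kcal/mol in electronic energy between the separate, relaxed molecules of the two sides at B3LYP-D3(BJ)/def2-TZVP//B3LYP-D3(BJ)/def2-SVP in the gas phase. Then comes a reaction energy of -61.5 kcal/mol in electronic energy between the separate, relaxed molecules of the two sides at PBE0-D3(BJ)/def2-TZVP//B3LYP-D3(BJ)/def2-SVP in the gas phase. The third has a reaction energy of -59.2 kcal/mol in electronic energy between the separate, relaxed molecules of the two sides at M06-2X/def2-TZVP//B3LYP-D3(BJ)/def2-SVP in the gas phase. The fourth closes the series with a reaction energy of -63.2 kcal/mol in electronic energy between the separate, relaxed molecules of the two sides at ωB97X-D/6-311+G(d,p)//B3LYP-D3(BJ)/def2-SVP in the gas phase.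

How far does each barrier stand from the one at the level of the geometry? The levels come in the same order as before. With B3LYP-D3(BJ)/def2-SVP as the reference, B3LYP-D3(BJ)/def2-TZVP//B3LYP-D3(BJ)/def2-SVP gives a barrier, counted from the separated molecules, that is 2.2 kcal/mol higher, in electronic energy in the gas phase. Next, with B3LYP-D3(BJ)/def2-SVP as the reference, PBE0-D3(BJ)/def2-TZVP//B3LYP-D3(BJ)/def2-SVP gives a barrier, counted from the separated molecules, that is 1.4 kcal/mol higher, in electronic energy in the gas phase. Then, with B3LYP-D3(BJ)/def2-SVP as the reference, M06-2X/def2-TZVP//B3LYP-D3(BJ)/def2-SVP gives a barrier, counted from the separated molecules, that is 5.7 kcal/mol higher, in electronic energy in the gas phase. Finally, with B3LYP-D3(BJ)/def2-SVP as the reference, ωB97X-D/6-311+G(d,p)//B3LYP-D3(BJ)/def2-SVP gives a barrier, counted from the separated molecules, that is 3.2 kcal/mol higher, in electronic energy in the gas phase.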